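`c1cc([C:7]2=[CH:6][C@H:8]([SiH3:2])[CH:3]=[CH:9]2)co1`

A silyl group sits on C8, the one saturated carbon of a five-membered carbon ring, and C8 also carries a hydrogen. The ring neighbours of C8 are C6 and C3, each a carbon with one hydrogen and each one end of a ring double bond. C6 is double-bonded to C7, which carries a furan ring, joined through the furan carbon one atom removed from oxygen. C3 is double-bonded to C9, and C9 is singly bonded to C7, so the two double bonds are conjugated. C7 thus lies two bonds from C8 through C6 and two bonds from C3 through C9. The step as drawn is `c1cc([C:7]2=[CH:6][C@H:8]([SiH3:2])[CH:3]=[CH:9]2)co1>>c1cc([C:7]2=[CH:9][C@@H:3]([SiH3:2])[CH:8]=[CH:6]2)co1`. Reading the labels across the arrow, Si2 is on C8 on the left and on C3 on the right, and the ring bond between these two adjacent carbons is single on both sides. Si2-C8 breaks, and Si2-C3 forms in the same step. C3 becomes the saturated ring carbon, and C8 becomes a carbon with one hydrogen in a double bond. The ring double bonds are redrawn in the same step: C3-C9 drops to a single bond, C7-C6 drops to a single bond, C8-C6 rises to a double bond and C9-C7 rises to a double bond. The furan ring stays on C7, and none of its own bonds changes. With the labels removed, the two sides have the same connectivity and differ only in the sense of the stereocentre, so the product is the mirror image of the reactant.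

Energies are electronic, at B3LYP-D3(BJ)/def2-SVP; the barrier is counted from the minimum at the reactant end of the path; each number in a solvent rests on single points at the gas-phase geometries and is set against the gas phase; 0.5 kcal/mol or less counts as about the same. For the passage of the silyl group from C8 to C3, the calculation finds a barrier of 15.0 kcal/mol in the gas phase. For acetonitrile, the conductor-like model lowers the barrier by 0.4 kcal/mol; SMD lowers it by 0.3 kcal/mol: both count as about the same as in the gas phase. For toluene, the conductor-like model lowers the barrier by 0.2 kcal/mol; SMD lowers it by 0.1 kcal/mol: both count as about the same as in the gas phase. Acetonitrile and toluene leave the barrier about where the other does, 0.2 kcal/mol apart, both in the conductor-like model. Charges are IAO charges. The labelled atoms as drawn are the silicon Si2 and the ring carbons C3, C6, C7, C8 and C9; at them Si2-C8 breaks, Si2-C3 forms, C8-C6 and C9-C7 rise to double bonds, and C3-C9 and C7-C6 drop to single bonds. The labelled atoms bear about as much charge, whatever its sign, at the transition state as at the reactant end of the path. Of every 100 steps computed alike whose labelled atoms bear about as much charge, signs aside, at the transition state, acetonitrile in the conductor-like model lowers the barrier in 51, leaves it about the same in 33 and raises it in 16: this step is one of the 33 with about the same barrier; in SMD acetonitrile leaves this step's barrier about the same.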